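The forecaster's first look fell on this drawing: `CC(C)(C)OC(=O)[CH:3]=[N+:9]=[N-:4].FC[C:6]#[CH:5]>>CC(C)(C)OC(=O)[C@H:3]1[N:9]=[N:4][CH:5]=[C:6]1CF`. It reasoned that the diazo carbon C3 would reach for the internal alkyne carbon C6 and that the terminal nitrogen N4 would close onto C5.

As drawn, from left to right, this step is a 1,3-dipolar cycloaddition of a diazo compound to an alkyne.

Partner A is `CC(C)(C)OC(=O)[CH:3]=[N+:9]=[N-:4]`, which bears C3, N4 and N9, and partner B is `[CH:5]#[C:6]CF`, which bears C5 and C6. The ring drawn on the product side has five atoms, running C3, N9, N4, C5 and C6. The ester group stays on C3 and the fluoromethyl group stays on C6. Two bonds form, C3-C6 and N4-C5. C3-N9 drops to a single bond, and the triple bond between C5 and C6 becomes a double bond.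

Which end should draw tighter at the transition state? The forecaster reasoned that the ester group would temper the nucleophilic character of C3. It reasoned, probably mistakenly, that the fluoromethyl group should make C6 the more electrophilic alkyne carbon, a role that such a withdrawing group usually gives to the far carbon, C5. On that premise, the forecaster judged the carbon-carbon contact to be the stronger orbital match. It expected C3-C6 to be the shorter of the two forming bonds, with the nitrogen end lagging.

How would the transition state look as a whole? The forecaster pictured both forming bonds still stretched beyond their final lengths. It expected the alkyne to be only slightly bent and the diazo unit to be only partly pyramidalized. It concluded that the transition state would be central.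

How high would the barrier be? The forecaster thought both molecules only modestly activated. It reasoned that the alkyne would be a poor acceptor. It expected the loss of translational and rotational entropy to add to the free energy. From these thoughts it guessed a figure for the barrier.

Now the saddle point itself. In the calculation it carries a single imaginary frequency of 464i cm-1. Of the stretching of the two forming bonds in the imaginary mode, C3-C6 makes up 55%, and of the stretching of the two forming bonds in the imaginary mode, N4-C5 makes up 45%.

How long are the forming bonds at this point? The optimised structure has C3-C6 at 2.27 Å at the transition state. The forecast of 2.22 Å for C3-C6 is 0.05 Å shorter than the calculated value and counts as a hit. At the nitrogen end stands N4-C5 at 2.18 Å. The forecast of 2.48 Å for N4-C5 is 0.30 Å longer than the calculated value. The guess that C3-C6 would be the shorter of the two forming bonds does not hold. The path closes with C3-C6 at 1.49 Å at the product end of the path and N4-C5 at 1.42 Å.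

How far have the bonds come in electronic terms? Bond orders are Wiberg bond orders in the IAO basis and charges are IAO charges, at B3LYP-D3(BJ)/def2-SVP. Between the reacting ends, the saddle point has a C3-C6 bond order of 0.29 at the transition state and an N4-C5 bond order of 0.32. The same point also has a C3-N9 bond order of 1.26, a C6-C5 bond order of 2.51 and an N9-N4 bond order of 2.30. Along the path the bonds change in one stage, and along the path C3-C6 and N4-C5 change together. The two forming bonds have made 29% of their change in bond order on average at the transition state, with a synchronicity of 1.00 at the transition state. C3-C6 and N4-C5 are about equally far along at the transition state. Concerning where this saddle point stands on the path, the blind forecast that the transition state would be central does not hold: this is an early transition state.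

Which way does charge travel between the two molecules? Partner A has given up 0.07 e of charge at the transition state, and partner B has taken up 0.07 e of charge at the transition state. For the frontier orbitals of the separate molecules, the gap from the HOMO of partner B to the LUMO of partner A at B3LYP-D3(BJ)/def2-SVP, 5.8 eV, is smaller than the gap from the HOMO of partner A to the LUMO of partner B at B3LYP-D3(BJ)/def2-SVP, 6.9 eV.

What remains is the energy of the step. The setting, unless another is named: free energy (harmonic, 1 M), ωB97M-V/def2-TZVP//B3LYP-D3(BJ)/def2-SVP, the gas phase, with a barrier measured from the separated molecules. Across the whole step, the calculation gives a reaction energy of -35.2 kcal/mol in free energy (harmonic, 1 M) between the separate, relaxed molecules of the two sides at ωB97M-V/def2-TZVP//B3LYP-D3(BJ)/def2-SVP in the gas phase. The climb to the saddle point comes out as a barrier of 28.1 kcal/mol in free energy (harmonic, 1 M) above the separated molecules at ωB97M-V/def2-TZVP//B3LYP-D3(BJ)/def2-SVP in the gas phase. The blind forecast of 26.5 kcal/mol for the barrier in free energy (harmonic, 1 M) above the separated molecules at ωB97M-V/def2-TZVP//B3LYP-D3(BJ)/def2-SVP in the gas phase lies 1.6 kcal/mol under the calculated value and counts as a hit.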